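Take the drawing the way someone who has to make this compound reads it, group by group around the atoms that react: `O=[c:3]1[o:5][c:2](-c2ccc(C(F)(F)F)o2)[n:1][s:9]1>>O=[C:3]=[O:5].FC(F)(F)c1ccc([C:2]#[N+:1][S-:9])o1`. C2 carries the one carbon substituent on the ring, a furan joined through a carbon next to the furan oxygen. The other carbon flanking that furan oxygen carries a trifluoromethyl group. C3 carries a carbonyl oxygen and no carbon group at all. O5 links C3 to C2, S9 links C3 to N1, and N1 is joined to C2. Neither N1 nor S9 carries a substituent. The reactant holds two rings of five atoms, the furan and the ring with the carbonyl group, and it is drawn with no formal charges.

As drawn, from left to right, this step is a loss of carbon dioxide from a 1,3,4-oxathiazol-2-one to a nitrile sulfide.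

Two bonds break in this step, and none forms. C2-O5 breaks, and S9-C3 breaks. Those two cuts lift C3 out of the ring with both of its oxygens, the ring oxygen O5 and the carbonyl oxygen, and these three atoms leave as carbon dioxide. C3-O5 rises to a double bond, and C3 then has a double bond to each oxygen. What remains is an open chain of three atoms, C2, N1 and S9, with the furan still on C2 and the trifluoromethyl group still on the furan. C2-N1 is drawn as a triple bond in this product. The product also carries formal charges as drawn, plus on N1 and minus on S9, at the end of the chain. The link between nitrogen and sulfur stays in place from one side of the reaction to the other, and so does the link between C2 and the furan. The furan is the one ring left on the product side, and its atoms take no part in the bonds that break.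

A bond's progress is the share made of its change in Wiberg bond order from end to end of the path; the energies, electronic, in the gas phase, at B3LYP-D3(BJ)/def2-SVP, count from the minimum at the reactant end of the path. This step's barrier is 35.9 kcal/mol and its reaction energy +7.7 kcal/mol. The saddle point in numbers: C2-O5 2.01 Å (bond order 0.29) and S9-C3 2.25 Å (bond order 0.49). The 237 steps of its class, computed alike, have a median of 62% for how far the two breaking bonds have come at the saddle point, and eight of ten lie between 61% and 63%; here it is 63% on the mean: this step lies at the upper edge of that span, within a point of its end. Up to a reaction energy of +8.3 kcal/mol, their median, these steps make up the less uphill half, with saddle points at a median of 62%; the other half at 62%: within a point of each other: in this class the two halves do not part; this step is of the less uphill half. Three classes, computed alike and ordered by their median reaction energies, each with that median and, behind it, the median of how far the bonds have come at its saddle points: 372 steps of the kind a retro-Diels-Alder loss of carbon dioxide from the bicyclic adduct of a 2-pyrone and an alkyne: -53.4 kcal/mol, 39%; 680 steps of the kind a 1,3-dipolar cycloaddition of a diazo compound to an alkene: -23.1 kcal/mol, 34%; this step's own class, 237 steps: +8.3 kcal/mol, 62%. In 100 of every 100 steps of this step's class the bond that stands in C2-O5's place is further along at the saddle point than the one in S9-C3's, in 0 the other way round; in 0 the two are level or no call can be made; in this step C2-O5 is the further along. In this step's class the bonds have come within one point of the class's median in eight of ten or more of the steps: so much to allow for on a next step of the class. On the same geometries the more reliable ωB97M-V/def2-TZVP gives this step a barrier of 44.7 kcal/mol and a reaction energy of +18.2 kcal/mol. At ωB97M-V/def2-TZVP the median reaction energy for this step's class would be about +17 kcal/mol in place of +8.3 kcal/mol. At ωB97M-V/def2-TZVP the median reaction energy for the 1,3-dipolar cycloaddition of a diazo compound to an alkene would be about -31 kcal/mol in place of -23.1 kcal/mol.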